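The drawn structures show what sits on the reacting atoms. The diene `O=[N+]([O-])/[CH:4]=[CH:6]/[CH:5]=[CH2:2]` is a chain of four carbons, C4, C6, C5 and C2. C4 carries a nitro group, and C2 is an unsubstituted methylene end. The double bond between C4 and C6 is drawn trans. The partner `O=C1OC(=O)[CH:9]=[CH:8]1` is a ring of five atoms in which the double bond C8-C9 lies between two carbonyl carbons, and these are joined through a ring oxygen. Each of C8 and C9 thus has a carbonyl group as its direct neighbour.

Both paths change the same bonds. C2-C8 forms and C4-C9 forms. C2-C5, C6-C4 and C8-C9 each drop to a single bond, and C5-C6 rises to a double bond. The reacting atoms make up a ring of six atoms at the transition state, and the product holds a new cyclohexene ring joined to the anhydride ring along C8-C9. The fork lies in the configuration at C4, the carbon that bears the nitro group. The exo path ends at `O=C1OC(=O)[C@H]2CC=C[C@H]([N+](=O)[O-])[C@@H]12`, the endo path at `O=C1OC(=O)[C@H]2CC=C[C@@H]([N+](=O)[O-])[C@@H]12`. The two products are stereoisomers that differ at this one centre.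

From the structures alone, the forecaster reasoned that the endo arrangement of a cyclic anhydride should be stabilised by through-space overlap of its carbonyl groups with the developing pi system of the diene. It reasoned that the contact between the two partners in the compact endo arrangement would add to this. The forecaster thought that the nitro group, standing on the outer position of C4, would get in the way of neither approach. It argued that the nitro group would draw electron density out of the diene, and that this would weaken the endo stabilisation and bring the two barriers closer to each other. The forecaster expected that the endo path would have the lower barrier, and it expected the margin to be small.

For the energies, the level is ωB97M-V/def2-TZVP//B3LYP-D3(BJ)/def2-SVP in the gas phase and the energies are given in electronic energy, unless something else is named; a barrier is counted from the separated molecules. On the question of which barrier lies where: the blind forecast that the endo path would have the lower barrier holds: the barrier in electronic energy above the separated molecules at ωB97M-V/def2-TZVP//B3LYP-D3(BJ)/def2-SVP in the gas phase on the exo path, 18.6 kcal/mol, is higher than that on the endo path, 15.8 kcal/mol. In the calculation, the barrier in electronic energy above the separated molecules at ωB97M-V/def2-TZVP//B3LYP-D3(BJ)/def2-SVP in the gas phase of the endo path lies 2.8 kcal/mol below that of the exo path. The blind forecast of 1.5 kcal/mol for the gap by which the endo path would lie below the other, both barriers taken in electronic energy above the separated molecules at ωB97M-V/def2-TZVP//B3LYP-D3(BJ)/def2-SVP in the gas phase, came out 1.3 kcal/mol too small, which counts as a hit. As a verdict on the fork, the endo path is favoured over the exo path, of the paths computed.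

Next comes the question of what sets the two transition states apart. For bond orders and charges, the bond orders are of Wiberg's kind, in the IAO basis and the charges are IAO charges, at B3LYP-D3(BJ)/def2-SVP. As to the position along the path, the transition state is early in both paths. The two forming bonds are taken path by path. In the exo case, C2-C8 and C4-C9 are about equally far along at the exo transition state. In the endo case, C2-C8 and C4-C9 are about equally far along at the endo transition state. Side by side, the two paths are about the same in the mean share of their change in bond order that the two forming bonds have made, the charge on C2, the charge on C4, the charge on C8, the charge on C9 and the synchronicity, all at the transition state.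

The product side is a separate matter, for which the computed energies say that the reaction energy in electronic energy between the separate, relaxed molecules of the two sides at ωB97M-V/def2-TZVP//B3LYP-D3(BJ)/def2-SVP in the gas phase on the endo path, -45.5 kcal/mol, is higher than that on the exo path, -46.9 kcal/mol. At the level of the geometries themselves, the barrier in electronic energy above the separated molecules at B3LYP-D3(BJ)/def2-SVP in the gas phase on the endo path, 8.6 kcal/mol, is lower than that on the exo path, 11.5 kcal/mol.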